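The forecaster could see the two drawn molecules, the product and the list of bonds that change; no energy and no geometry were on view. To fix the names: partner A is `C[C:8](=[O:3])O`, which bears O3 and C8, and partner B is `[H]/N=[CH:7]/[O:4]C`, which bears O4 and C7. Read off the drawings, the methoxy oxygen O4 leaves the imidate carbon C7, so C7-O4 breaks. O4 ends up on the acid carbon C8, so O4-C8 forms. The carbonyl oxygen of the acid takes the free place on C7, so C7-O3 forms, and C8-O3 drops to a single bond. The product `[H]/N=[CH:7]/[O:3][C:8](C)(O)[O:4]C` carries at C8 a methyl group, a hydroxyl group, the methoxy group and the new oxygen link to C7. The reacting atoms C7, O4, C8 and O3 close a ring of four atoms at the saddle point.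

The forecaster reasoned that a four-centre exchange of this kind would be costly. It thought that a carbonyl oxygen would be a weak attacker, and that the bond to be cut would be an ordinary ether-type link. Some relief was expected from the imine nitrogen next to C7, which should make that carbon open to attack. The forecaster judged that the hydroxyl group on C8 would help that carbon to receive the departing methoxy oxygen. It reasoned that trading a carbonyl group for a tetrahedral carbon would be a poor bargain, so the saddle point should sit in the middle of the path. Bond making and bond cutting at C7 were expected to run evenly, with both distances stretched alike.

Now to the computed geometry at C7. The incoming oxygen is found with C7-O3 measuring 1.70 Å at the transition state, against C7-O3 measuring 1.33 Å at the product end of the path. The blind forecast of 1.80 Å for C7-O3 at the transition state was 0.10 Å too long, which counts as a hit. The departing oxygen starts with C7-O4 measuring 1.36 Å at the reactant end of the path, and the optimised saddle point has C7-O4 measuring 1.68 Å at the transition state. On this second distance, the forecast of 1.80 Å for C7-O4 was 0.12 Å too long, which counts as a hit. The remaining new contact in the ring appears as O4-C8 measuring 1.73 Å.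

How far along are the bonds? A word on terms is needed here: by bond order is meant the Wiberg bond order in the IAO basis, by charge the IAO charge, at B3LYP-D3(BJ)/def2-SVP. In the calculation, O4-C8 stands at 50% of its change in bond order at the transition state, while C7-O3 stands at 46% of its change in bond order and C7-O4 stands at 46% of its change in bond order. Across the ring, the three forming and breaking bonds have made 47% of their change in bond order on average. As to where the saddle point lies, the blind forecast that the transition state would be central holds: the transition state is central.

That leaves the height of the climb. For what comes next, energies are given in electronic energy at M06-2X/def2-TZVP//B3LYP-D3(BJ)/def2-SVP in the gas phase, unless something else is named, and a barrier is counted from the separated molecules. At the geometry level, the 20.2 kcal/mol of electronic energy to distort partner A, the 47.1 kcal/mol of electronic energy to distort partner B and the electronic interaction energy of -10.4 kcal/mol between them add up to the barrier of 56.9 kcal/mol in electronic energy above the separated molecules at B3LYP-D3(BJ)/def2-SVP in the gas phase. The single-point energy on that geometry yields a barrier of 60.2 kcal/mol in electronic energy above the separated molecules at M06-2X/def2-TZVP//B3LYP-D3(BJ)/def2-SVP in the gas phase. The blind forecast of 40.0 kcal/mol for the barrier in electronic energy above the separated molecules at M06-2X/def2-TZVP//B3LYP-D3(BJ)/def2-SVP in the gas phase was 20.2 kcal/mol too low.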